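`COC(=O)C[C:9](=[CH2:7])[CH2:5][S:2][C:1]#[N:3]>>COC(=O)C[C:9]([CH2:7][N:3]=[C:1]=[S:2])=[CH2:5]`

`C[Si](C)(C)O[C:9](=[CH2:7])[CH2:5][S:2][C:1]#[N:3]>>C[Si](C)(C)O[C:9]([CH2:7][N:3]=[C:1]=[S:2])=[CH2:5]`

One class holds both reactions shown: taken from left to right as drawn, either one is a [3,3]-sigmatropic rearrangement of an allylic cyanate or thiocyanate to an isocyanate or isothiocyanate.

Same frame in the (methoxycarbonyl)methyl member and the trimethylsiloxy member, the group on C9 aside. Left-hand side in both: an allylic thiocyanate, with C7 as a terminal methylene double-bonded to C9, C9 singly bonded to C5, C5 carrying S2, S2 bonded to C1, and C1 triple-bonded to N3. Right-hand side in both: an allylic isothiocyanate, where C7 carries N3, N3 is double-bonded to C1, C1 is double-bonded to S2, and C5 is now the terminal methylene on C9. New on the right: N3-C7 forms. Gone from the left: S2-C5 breaks. In the same step C9-C7 drops to a single bond, C5-C9 rises to a double bond and C1-S2 rises to a double bond, while N3-C1 is drawn triple on the left and double on the right. The one change between the members is the group on C9. In the (methoxycarbonyl)methyl member C9 carries a methylene that bears the methyl ester; in the trimethylsiloxy member C9 carries an oxygen that bears the trimethylsilyl group. Either way the group stands on C9 on both sides, and C9 is an atom whose bonds change.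

Right-hand side less left-hand side, taken between the reactant and the product, each at its lowest located minimum: that is either member's reaction energy; gas phase and electronic energy are common to the four reaction energies; lower means further towards the negative; at 1.0 kcal/mol or less apart, two reaction energies are too close to call; at neither level is a structure relaxed again: reactants and products stand as optimised at B3LYP-D3(BJ)/def2-SVP. For the reaction energy at B3LYP/def2-SVP the calculation returns -11.2 kcal/mol for the (methoxycarbonyl)methyl member and -14.0 kcal/mol for the trimethylsiloxy member; the trimethylsiloxy member's reaction energy is the lower of the two, by 2.8 kcal/mol. At B3LYP-D3(BJ)/def2-SVP the (methoxycarbonyl)methyl member shows a reaction energy of -11.7 kcal/mol, the trimethylsiloxy member one of -12.7 kcal/mol: too close to call, the difference being 1.0 kcal/mol. On paper, the trimethylsiloxy member's reaction forwards and the (methoxycarbonyl)methyl member's backwards add up to an exchange, whose energy is the trimethylsiloxy member's reaction energy less the (methoxycarbonyl)methyl member's. Between B3LYP/def2-SVP and B3LYP-D3(BJ)/def2-SVP the shifts in reaction energy are -0.5 kcal/mol for the (methoxycarbonyl)methyl member, +1.3 kcal/mol for the trimethylsiloxy member: the difference goes from -2.8 kcal/mol to -1.0 kcal/mol, a change of 1.8 kcal/mol. For this class the count runs over 206 pairs, which draw on 148 reactions: the median shift of a reaction energy is 1.0 kcal/mol in size, the median change of a difference 0.7 kcal/mol; eight in ten differences change by 1.4 kcal/mol or less; a lower member can be named at B3LYP/def2-SVP in 144 pairs: at B3LYP-D3(BJ)/def2-SVP the same member is lower in 125, the other in none, and the call is too close in 19; this pair is part of that count. For one more pair from the class, estimate the difference at B3LYP-D3(BJ)/def2-SVP by the one at B3LYP/def2-SVP; eight times out of ten the two lie within 1.4 kcal/mol; in 125 of the 144 ranked pairs the lower member stays the same; single reaction energies are shifted more, but less than twice as much: 1.0 kcal/mol against 0.7 kcal/mol in the median; agreement between the two settings is counted; the accuracy of either level is a separate matter. Carried over unchanged, this pair's difference would be off by 1.8 kcal/mol, outside the 1.4 kcal/mol allowed; the ranking that can be given at B3LYP/def2-SVP, with the trimethylsiloxy member lower, is too close to call at B3LYP-D3(BJ)/def2-SVP.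

How often such an estimate holds was counted on some computed cases of the class; for further cases it may hold less often.

The reaction energies are better taken from ωB97M-V/def2-TZVP, which on the same geometries gives -4.0 kcal/mol for the (methoxycarbonyl)methyl member and -5.0 kcal/mol for the trimethylsiloxy member.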